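Question: how far along its path does the saddle point of this step lie, how does that go with the reaction energy, and does this step go with its class?

In the reaction as drawn, `O=C(C(F)(F)F)[C:5]#[N+:7][S-:2].C[C:6](C)=[CH:3]CC#N>>C[C:6]1(C)[S:2][N:7]=[C:5](C(=O)C(F)(F)F)[C@H:3]1CC#N`, C5 bears a trifluoroacetyl group: a carbonyl carbon with a trifluoromethyl group on it. S2 carries no group at all and is bound to N7 alone, and N7 stands between S2 and C5. On the other partner, C6 bears two methyl groups. C3 bears one hydrogen and a cyanomethyl group, a methylene carbon with the cyano group on it.

As drawn, from left to right, this step is a 1,3-dipolar cycloaddition of a nitrile sulfide to an alkene.

The reactant `O=C([C:5]#[N+:7][S-:2])C(F)(F)F` offers a chain of three atoms, C5, N7 and S2, with a formal positive charge on N7 and a formal negative charge on S2. The alkene `C[C:6](C)=[CH:3]CC#N` offers its two carbons, C3 and C6, joined by a double bond. Two new bonds form, and each links one partner to the other: C5-C3 forms at the carbon end of the chain, and S2-C6 forms at the sulfur end. The pairing as drawn puts the carbon with the trifluoroacetyl group on the alkene carbon with the cyanomethyl group, and the sulfur on the alkene carbon with the two methyl groups. No bond breaks outright. C3-C6 drops to a single bond. C5-N7 goes from the triple bond drawn in the reactant to the double bond drawn in the product. S2 stays bound to N7 throughout.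

The product `C[C:6]1(C)[S:2][N:7]=[C:5](C(=O)C(F)(F)F)[C@H:3]1CC#N` is a five-membered ring of one sulfur, one nitrogen and three carbons, and it carries no formal charges. In it, C6 holds its two methyl groups, S2 and C3. C3 holds its hydrogen, the cyanomethyl group, C5 and C6, and it is a stereocentre as drawn. C5 keeps the trifluoroacetyl group, which stands outside the ring.

How far a bond has come means the share that it has made of its change in Wiberg bond order between the path's two ends; energies are electronic, at B3LYP-D3(BJ)/def2-SVP, in the gas phase, counted from the complex of the two partners. The barrier comes to 11.2 kcal/mol, the reaction energy to -38.6 kcal/mol. The saddle point in numbers: C5-C3 2.20 Å (bond order 0.28) and S2-C6 3.05 Å (bond order 0.16). At the saddle point the two forming bonds have come 23% of their way on the mean; its class, 410 steps computed alike, has a median of 27%, with eight of ten from 22% to 32%: this step lies at the lower edge of that span, within a point of its end. Halved at the median of their reaction energies, -33.6 kcal/mol, these steps show a median of 26% at the saddle points of the more downhill half and of 29% in the other half: in this class the bonds have come less far at the saddle points of the more downhill steps; this step is of the more downhill half. Three classes computed alike, in the order of their median reaction energies, each with that median and with the median of how far the bonds have come at its saddle points: this step's own class, 410 steps: -33.6 kcal/mol, 27%; 299 steps of the kind a 1,3-dipolar cycloaddition of a sulfine (a thiocarbonyl oxide) to an alkene: -30.6 kcal/mol, 37%; 382 steps of the kind an azide-tetrazole ring closure: +0.9 kcal/mol, 36%. In this step's class the bonds have come within 5 points of the class's median in eight of ten or more of the steps: so much to allow for on a next step of the class; less far the more downhill that next step is. With the geometries unchanged, a better level, ωB97M-V/def2-TZVP, gives this step a reaction energy of -50.0 kcal/mol. At ωB97M-V/def2-TZVP the median reaction energy for this step's class would be about -44 kcal/mol in place of -33.6 kcal/mol. At ωB97M-V/def2-TZVP the median reaction energy for the 1,3-dipolar cycloaddition of a sulfine to an alkene would be about -27 kcal/mol in place of -30.6 kcal/mol. At ωB97M-V/def2-TZVP the median reaction energy for the azide-tetrazole ring closure would be about -5 kcal/mol in place of +0.9 kcal/mol, so over half of the steps counted for it are downhill, not uphill.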